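Question: how does the ring of `C=C1CCC(N)N1` open to `[H]/N=C/CC/C(C)=N/[H]`, in what sequence do the bonds change, and how high is the barrier?

Start from the labelled reaction, `C1C[CH:3]([NH2:8])[NH:1][C:5]1=[CH2:6]>>[H]/[N:8]=[CH:3]/CC/[C:5]([CH3:6])=[N:1]/[H]`. The reactant is a five-membered ring. Ring carbon C3 carries an amino group outside the ring, with nitrogen N8 and hydrogen H8, and it is bonded to the ring nitrogen N1. On its other side N1 is bonded to C5, and C5 bears a methylene group, C6, outside the ring through a double bond. The atoms H8, N8, C3, N1, C5 and C6 can be joined into a ring of six, and this is the ring of reacting atoms at the transition state. In the step C6-H8 forms, N8-H8 breaks and C3-N1 breaks. As drawn, C3-N8 rises to a double bond, C5-N1 rises to a double bond, and C6-C5 drops to a single bond. The product is an open chain with an imine group at each end of the former ring.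

What would one expect from the structures alone? The forecaster reasoned that the hydrogen must travel through a cyclic arrangement while a sigma bond is cut, and that this should cost energy. It reasoned that the lone pairs on N8 and N1 should reduce this cost, and it guessed the barrier on those grounds. The forecaster argued that the hydrogen shift is helped at both ends, so the shift should run ahead of the cleavage of the ring bond. It pictured H8 as largely handed over at the saddle, with the ring bond expected to be only stretched there and to rupture afterwards. The forecaster concluded that the path would run in two stages through one saddle, and that the saddle would be central.

Now follow the path. Two conventions are needed: energies are given in electronic energy at B3LYP-D3(BJ)/def2-SVP in the gas phase, unless something else is named, and a barrier is counted from the minimum at the reactant end of the path, and the bond orders are of Wiberg's kind, in the IAO basis. The thing to look at near the reactant end is the ring bond beside the two bonds to H8: at 25% of the stretch of the path in which the bonds change the electronic energy at B3LYP-D3(BJ)/def2-SVP in the gas phase is 30.5 kcal/mol above the minimum at the reactant end of the path, with C6-H8 at 2.19 Å (bond order 0.04), N8-H8 at 1.03 Å (0.86), C3-N1 at 1.91 Å (0.65).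

Which of the bonds changes when? On the sequence, the blind forecast that N8-H8 would change before C3-N1 along the path does not hold: along the path C3-N1 changes before N8-H8. For the two bonds to the hydrogen, the calculation gives that along the path N8-H8 and C6-H8 change together. On the number of stages, the blind forecast that the path would run in two stages does not hold: the path has a single stage.

Where does the saddle lie? The calculation gives that the transition state comes at 67% of the stretch of the path in which the bonds change. On its position, the blind forecast that the transition state would be central holds: judged by how far the bond changes have come, the transition state is central.

How high is the top? The calculation gives a 45.6 kcal/mol barrier in electronic energy above the minimum at the reactant end of the path at B3LYP-D3(BJ)/def2-SVP in the gas phase. With single-point energies on the same geometries it gives a 50.2 kcal/mol barrier in electronic energy above the minimum at the reactant end of the path at ωB97M-V/def2-TZVP//B3LYP-D3(BJ)/def2-SVP in the gas phase. On the height, the blind forecast of 35.0 kcal/mol for the barrier in electronic energy above the minimum at the reactant end of the path at B3LYP-D3(BJ)/def2-SVP in the gas phase came out 10.6 kcal/mol too low.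

Beyond the saddle, the place of H8 between N8 and C6 and the distance from C3 to N1 are what remains to look at: at 98% of the stretch of the path in which the bonds change the electronic energy at B3LYP-D3(BJ)/def2-SVP in the gas phase is 22.7 kcal/mol above the minimum at the reactant end of the path, with C6-H8 at 1.11 Å (bond order 0.87), N8-H8 at 1.98 Å (0.06), C3-N1 at 2.56 Å (0.03).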